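`CC(C)/[CH:9]=[S+:8]/[O-:4].C[C:6]#[C:3]Br>>CC(C)[C@@H:9]1[S:8][O:4][C:6](C)=[C:3]1Br`

`C1CC1/[CH:9]=[S+:8]/[O-:4].C[C:6]#[C:3]Br>>C[C:6]1=[C:3](Br)[C@@H:9](C2CC2)[S:8][O:4]1`

As drawn, from left to right, either reaction is a 1,3-dipolar cycloaddition of a sulfine (a thiocarbonyl oxide) to an alkyne.

The single change is the group on C9: an isopropyl group in the isopropyl member, a cyclopropyl group in the cyclopropyl member. C9 is a reacting atom. It gains a bond, and the varied group stays attached to it throughout. The sulfine in each member is a chain of three atoms, C9, S8 and O4. C9 holds one hydrogen and the varied group and is double-bonded to S8, which carries a formal positive charge, while O4 carries a formal negative charge. The alkyne is bromopropyne in both members: C3 bears the bromine, C6 bears the methyl group, and a triple bond joins them. Two new bonds form, C9-C3 and O4-C6, so the two ends of the sulfine chain close onto the two alkyne carbons. No bond breaks outright: C9-S8 drops to a single bond and C3-C6 goes from triple to double, while S8 stays bonded to O4. Each product is a neutral ring of five atoms, C9, S8, O4, C6 and C3, in which C9 is a saturated ring carbon and a stereocentre.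

At 1.0 kcal/mol or less a gap counts as too close to call; the kind of energy and the level stay the same throughout: electronic energy, at B3LYP-D3(BJ)/def2-SVP; the two barriers have one kind of zero: the separated molecules; both media are asked on one set of geometries, optimised in the gas phase.

The barriers in the gas phase are 9.5 kcal/mol for the isopropyl member and 10.5 kcal/mol for the cyclopropyl member: 1.0 kcal/mol apart, and so too close to call.

In a conductor-like polarizable continuum model of acetonitrile the calculation gives 13.0 kcal/mol for the isopropyl member and 14.3 kcal/mol for the cyclopropyl member; between the two lies a gap of 1.3 kcal/mol, the isopropyl member being the lower.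

The barriers move by +3.5 kcal/mol for the isopropyl member and by +3.8 kcal/mol for the cyclopropyl member between the gas phase and the conductor-like model of acetonitrile; the cyclopropyl member's barrier less the isopropyl member's makes a gap of +1.0 kcal/mol before the change and of +1.3 kcal/mol after, a move of 0.3 kcal/mol.

Over 562 counted pairs, made of 457 reactions of this class, the sizes of the moves have these medians: 3.0 kcal/mol for a barrier, 0.4 kcal/mol for a gap; for eight of ten gaps the move is 1.0 kcal/mol or less; where the gap is called in the gas phase, in 276 pairs, the order holds in the conductor-like model of acetonitrile in 221, turns in 1 and is too close to call in 54; the count holds this pair too.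

When a further pair of the class is taken up, what the gap is in the gas phase serves as the estimate in the conductor-like model of acetonitrile, and 1.0 kcal/mol is what eight of ten keep within; the barriers themselves move at least twice as far: 3.0 kcal/mol in the median against 0.4 kcal/mol; the 1.0 kcal/mol comes from the spread of the gaps' moves and holds nothing of the error of the continuum model.

With 0.3 kcal/mol, the move of this pair's gap lies within the 1.0 kcal/mol that eight of ten keep; and an order that cannot be called in the gas phase is called in the conductor-like model of acetonitrile: the lower barrier is the isopropyl member's.

How often such an estimate holds was counted on some computed cases of the class; for further cases it may hold less often.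

A basis as small as def2-SVP describes oxidised sulfur poorly. Outside that comparison, on the same geometries, the more reliable ωB97M-V/def2-TZVP gives gas-phase barriers of 20.1 kcal/mol for the isopropyl member and 20.3 kcal/mol for the cyclopropyl member.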